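Question: for the hydrogen transfer `C[CH:7]=[O:9].CC[CH2:8][NH2:1]>>[H]/[N:1]=[CH:8]/CC.C[CH2:7][OH:9]`, how high is the barrier, and how does that number move when the same stationary points are evaluated at other levels?

Four bonds to hydrogen have to be dealt with. C7-H8 forms and O9-H1 forms, while H8-C8 breaks and H1-N1 breaks. The heavy-atom frame answers to this: C8-N1 rises to a double bond, and C7-O9 drops to a single bond. Read from the drawn structures, the amine `CC[CH2:8][NH2:1]` gives up two hydrogen atoms, one from its carbon C8 and one from its nitrogen N1. The aldehyde `C[CH:7]=[O:9]` takes them up at C7 and O9. The products are the imine `[H]/[N:1]=[CH:8]/CC` and the alcohol `C[CH2:7][OH:9]`. At the saddle point the reacting atoms N1, H1, O9, C7, H8 and C8 form a ring of six atoms, and the whole exchange is one reaction step.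

What stays open after reading the structures? How high does the saddle point lie above the two reactants? On which side of the arrow does the energy balance come out? How much does each answer move from one level to the next? An energy needs a convention. Throughout this answer, barriers are counted from the separated molecules; unless something else is named they are given in electronic energy, in the gas phase, at B3LYP-D3(BJ)/def2-SVP.

At the level of the geometries themselves, the calculation gives a barrier in electronic energy above the separated molecules at B3LYP-D3(BJ)/def2-SVP in the gas phase that comes to 24.7 kcal/mol. For the balance between the two sides it gives a reaction energy of 7.9 kcal/mol in electronic energy between the separate, relaxed molecules of the two sides at B3LYP-D3(BJ)/def2-SVP in the gas phase.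

The other two levels are single points on the stationary points already found. The calculation then yields a barrier in electronic energy above the separated molecules at M06-2X/def2-TZVP//B3LYP-D3(BJ)/def2-SVP in the gas phase that comes to 32.5 kcal/mol. As for the shift, set against B3LYP-D3(BJ)/def2-SVP, M06-2X/def2-TZVP//B3LYP-D3(BJ)/def2-SVP raises the barrier, counted from the separated molecules, by 7.8 kcal/mol, both in electronic energy in the gas phase. The balance of the two sides comes out as a reaction energy of 5.7 kcal/mol in electronic energy between the separate, relaxed molecules of the two sides at M06-2X/def2-TZVP//B3LYP-D3(BJ)/def2-SVP in the gas phase.

The remaining level is treated in the same way. Here the calculation gives a barrier in electronic energy above the separated molecules at ωB97M-V/def2-TZVP//B3LYP-D3(BJ)/def2-SVP in the gas phase that comes to 33.8 kcal/mol. As for this shift, set against B3LYP-D3(BJ)/def2-SVP, ωB97M-V/def2-TZVP//B3LYP-D3(BJ)/def2-SVP raises the barrier, counted from the separated molecules, by 9.1 kcal/mol, both in electronic energy in the gas phase. For the two sides of the arrow the calculation gives a reaction energy of 6.6 kcal/mol in electronic energy between the separate, relaxed molecules of the two sides at ωB97M-V/def2-TZVP//B3LYP-D3(BJ)/def2-SVP in the gas phase.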